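`C[C:5]([CH3:4])=[C:6](C)[CH-:1][N+:3]#[C:8]C#N>>C[C:5](=[CH2:4])/[C:6](C)=[CH:1]\[N:3]=[CH:8]\C#N`

`C[C:5]([CH3:4])=[C:6](C)[CH-:1][N+:3]#[C:8]c1ccoc1>>C[C:5](=[CH2:4])/[C:6](C)=[CH:1]\[N:3]=[CH:8]\c1ccoc1`

As drawn, from left to right, either reaction is a [1,6] shift of hydrogen from a methyl group, cis to the dipole on the far carbon of the vinyl group, to the nitrile carbon of a C-vinyl nitrile ylide, giving a 2-azatriene.

The single change between the two structures is the group on C8: the cyano member carries a cyano group there, and the 3-furyl member carries a 3-furyl group. Everything else in the two drawings is identical. Each starting molecule is an open chain with nitrogen N3 between C1 and C8. N3 bears the positive charge and C1, a carbon with one hydrogen, bears the negative charge. C1 is bonded to C6, which carries a methyl group and is double-bonded to C5. C5 carries two methyl groups, and one of them is C4, the carbon that holds H4. In both reactions one bond breaks and one forms: H4-C4 breaks and H4-C8 forms. C4-C5 rises to a double bond, C6-C1 rises to a double bond, and C5-C6 drops to a single bond. The carbon-nitrogen triple bond of the starting molecule is drawn double in the product. The varied group sits directly on C8, an atom that gains a bond. Each product is a neutral chain with three double bonds, ending in a methylene group at C4, and its C8 bears the former H4 and the varied group.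

Which barrier is the lower is said only for gaps over 1.0 kcal/mol; a barrier means, for both members, the height above the reactant at its lowest located minimum; the barriers are given in electronic energy, in the gas phase; no structure is optimised anew for either level: the geometries are those of B3LYP-D3(BJ)/def2-SVP.

At B3LYP-D3(BJ)/def2-SVP one finds a barrier of 13.9 kcal/mol for the cyano member and of 11.5 kcal/mol for the 3-furyl member: the 3-furyl member has the lower barrier, by 2.4 kcal/mol.

At ωB97M-V/def2-TZVP the barrier is 16.6 kcal/mol for the cyano member and 14.2 kcal/mol for the 3-furyl member: the two lie 2.4 kcal/mol apart, and the 3-furyl member has the lower barrier.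

The cyano member's barrier moves by +2.7 kcal/mol from B3LYP-D3(BJ)/def2-SVP to ωB97M-V/def2-TZVP, the 3-furyl member's by +2.7 kcal/mol; the gap, the 3-furyl member's barrier less the cyano member's, stays at -2.4 kcal/mol: unchanged to the tenth.

Over 123 counted pairs, made of 113 reactions of this class, 2.9 kcal/mol is the median size of a barrier's move and 0.4 kcal/mol that of a gap's; eight of ten gaps move by 0.7 kcal/mol or less; taken over the 40 pairs whose gap is called at B3LYP-D3(BJ)/def2-SVP: the same order at ωB97M-V/def2-TZVP in 31, the other order in none, too close to call in 9; the class's count takes in this pair too.

With a further pair of the class in view, the gap at ωB97M-V/def2-TZVP is usually found within 0.7 kcal/mol of the gap at B3LYP-D3(BJ)/def2-SVP; against a gap's 0.4 kcal/mol, a barrier's own median move is 2.9 kcal/mol: twice as much or more; these numbers are on the change of level alone, not on how true either level is.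

This pair's own move of the gap, 0.0 kcal/mol, lies within the 0.7 kcal/mol that covers eight cases of ten; the order of the two holds, with the 3-furyl member the lower at B3LYP-D3(BJ)/def2-SVP as at ωB97M-V/def2-TZVP.

How often such an estimate holds was counted on some computed cases of the class; for further cases it may hold less often.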